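`C1CC1/[CH:4]=[CH:5]/[CH:9]=[CH2:8].NC(=O)[CH:6]=[CH2:3]`

The case can be read first from the drawing. A cyclopropyl ring sits on C4, at one end of the four-carbon chain that runs through C5 and C9 to C8, and C8 at the far end is a bare methylene. A carbamoyl group sits on C6, next to the methylene C3. The reaction as drawn is `C1CC1/[CH:4]=[CH:5]/[CH:9]=[CH2:8].NC(=O)[CH:6]=[CH2:3]>>NC(=O)[C@H:6]1[CH2:8][CH:9]=[CH:5][C@@H:4](C2CC2)[CH2:3]1`. As drawn, from left to right, this step is a Diels-Alder reaction. Two bonds form, C8-C6 and C4-C3, and the product holds a ring of six carbons. C9-C5 rises to a double bond, while C8-C9, C5-C4 and C6-C3 each drop to a single bond. The transition state examined here is endo, with the amide carbonyl group s-cis to the C6-C3 double bond.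

From these structures the forecaster reasoned that the cyclopropyl group should act as a mild donor towards the diene. It reasoned that the amide carbonyl should still pull electron density from the alkene. The forecaster judged this activation mild on both partners and expected the endo s-cis path to add a small stabilisation. For the whole step the forecaster reasoned that converting two pi bonds into two new single bonds should make the reaction exothermic.

Every barrier needs a stated reference, and here unless something else is named, barriers are counted from the separated molecules and given in electronic energy, in the gas phase, at ωB97M-V/def2-TZVP//B3LYP-D3(BJ)/def2-SVP. On that footing the calculation finds a barrier that comes to 18.2 kcal/mol above the separated molecules, in electronic energy at ωB97M-V/def2-TZVP//B3LYP-D3(BJ)/def2-SVP in the gas phase. The blind forecast of 18.0 kcal/mol for the barrier in electronic energy above the separated molecules at ωB97M-V/def2-TZVP//B3LYP-D3(BJ)/def2-SVP in the gas phase proved 0.2 kcal/mol too low, which counts as a hit.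

The complex of the two partners offers a second starting point. The same saddle point stands at a barrier that comes to 21.0 kcal/mol above the complex of the two partners, in electronic energy at ωB97M-V/def2-TZVP//B3LYP-D3(BJ)/def2-SVP in the gas phase. Counted from the complex of the two partners the barrier in electronic energy at B3LYP-D3(BJ)/def2-SVP in the gas phase is 4.4 kcal/mol higher than counted from the separated molecules. The depth of the complex is no sharp number here: in a double-zeta basis close partners borrow each other's basis functions, and that lowers both the complex and the transition state by a few kcal/mol against the separated molecules.

A further question is how the number depends on the method once the structures are held fixed. Keeping the structures of the saddle point and of the minima on both sides as B3LYP-D3(BJ)/def2-SVP gave them, the barrier in electronic energy above the separated molecules in the gas phase is 12.2 kcal/mol at B3LYP-D3(BJ)/def2-SVP, 12.3 kcal/mol at B3LYP-D3(BJ)/6-31G(d), 18.1 kcal/mol at ωB97X-D/6-311+G(d,p), 15.8 kcal/mol at ωB97X-D/def2-SVP and 18.2 kcal/mol at ωB97M-V/def2-TZVP. Beside these values stand the shifts against the level of the geometries. Set against B3LYP-D3(BJ)/def2-SVP, B3LYP-D3(BJ)/6-31G(d)//B3LYP-D3(BJ)/def2-SVP moves the barrier, counted from the separated molecules, by 0.1 kcal/mol: the two values count as about the same; both barriers are in electronic energy in the gas phase. Set against B3LYP-D3(BJ)/def2-SVP, ωB97X-D/def2-SVP//B3LYP-D3(BJ)/def2-SVP raises the barrier, counted from the separated molecules, by 3.6 kcal/mol; both barriers are in electronic energy in the gas phase. Set against B3LYP-D3(BJ)/def2-SVP, ωB97X-D/6-311+G(d,p)//B3LYP-D3(BJ)/def2-SVP raises the barrier, counted from the separated molecules, by 5.9 kcal/mol; both barriers are in electronic energy in the gas phase.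

Where the step leads is the last question. The two sides are separated by a reaction energy that comes to -44.9 kcal/mol between the separate, relaxed molecules of the two sides, in electronic energy at ωB97M-V/def2-TZVP//B3LYP-D3(BJ)/def2-SVP in the gas phase. For the energy of the whole step, the blind forecast of -40.0 kcal/mol for the reaction energy in electronic energy between the separate, relaxed molecules of the two sides at ωB97M-V/def2-TZVP//B3LYP-D3(BJ)/def2-SVP in the gas phase proved 4.9 kcal/mol too high. The path itself has a reaction energy that comes to -35.9 kcal/mol between the minima at the two ends of the path, in electronic energy at ωB97M-V/def2-TZVP//B3LYP-D3(BJ)/def2-SVP in the gas phase. The same two minima also show a reaction energy that comes to -32.5 kcal/mol between the minima at the two ends of the path, in electronic energy at B3LYP-D3(BJ)/def2-SVP in the gas phase.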